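Start with what the drawing can vouch for: `COC[C:5]1=[C:7](C)[C@H:8]2[N:6]=[N:9][C@:2]1(C)[N:10]=[N:11]2>>COC[c:5]1[c:2](C)[n:9][n:6][cH:8][c:7]1C.[N:11]#[N:10]`. C5 carries a methoxymethyl group, C7 carries a methyl group, and a double bond joins the two. C2 carries a methyl group and is bonded to C5, N9 and N10. C8 carries a hydrogen and is bonded to C7, N6 and N11. The bridge of N10 and N11 spans C2 and C8. Two bonds break, C2-N10 and N11-C8. N10 and N11 leave as `N#N`, and the other ring atoms stay in `COCc1c(C)cnnc1C`. The step drawn here, read from left to right, is a retro-Diels-Alder loss of dinitrogen from the bicyclic adduct of an azine and an alkyne.

The forecaster reasoned that a weak nitrogen bridge giving way to dinitrogen should supply a very large driving force. A transition state close to the reactant would then be expected, with both bridge bonds only moderately stretched. The forecaster argued that the methyl group and the neighbouring N9 should support partial positive or radical character at C2. C8 with only its hydrogen should manage this less well. C2-N10 should therefore stretch ahead of N11-C8. The forecaster pictured N11-C8 following with no intervening minimum, so that one transition state would serve the whole step. The forecaster expected the weak bridge to keep the barrier below that of a hydrocarbon retro-cycloaddition.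

A sceptic takes none of this on trust. Unless the sentence names something else, read every energy as electronic energy at B3LYP-D3(BJ)/def2-SVP in the gas phase and every barrier as measured from the minimum at the reactant end of the path. By bond order is meant the Wiberg bond order in the IAO basis, by charge the IAO charge.

Where does the transition state lie? The transition state is reached at 14% of the stretch of the path in which the bonds change. How high is it? The climb comes out as a barrier of 2.0 kcal/mol at ωB97M-V/def2-TZVP//B3LYP-D3(BJ)/def2-SVP in the gas phase, in electronic energy, above the minimum at the reactant end of the path. Beside it stands a barrier of 1.2 kcal/mol at B3LYP-D3(BJ)/def2-SVP in the gas phase, in electronic energy, above the minimum at the reactant end of the path. The blind forecast of 15.0 kcal/mol for the barrier in electronic energy above the minimum at the reactant end of the path at B3LYP-D3(BJ)/def2-SVP in the gas phase turned out 13.8 kcal/mol too high.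

How far have the two bridge bonds moved at that point? The blind forecast that the transition state would be early holds: at the transition state the two breaking bonds stand, on average, at 23% of their change in bond order; under 40% counts as early and over 60% as late, so it is early; the per cent of the stretch measures something else, the place on the way.

Do C2-N10 and N11-C8 part one after the other? The blind forecast that C2-N10 would change before N11-C8 along the path does not hold: along the path C2-N10 and N11-C8 change together. Where does each bond reach its midpoint? C2-N10 is half changed at 32% of the stretch of the path in which the bonds change, and N11-C8 is half changed at 33% of that stretch.

Does the path pause anywhere on the way? The blind forecast that the path would run in one stage holds: the path has a single stage.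

What remains of C2-N10 and N11-C8 beyond the transition state? 23% into the stretch of the path in which the bonds change, the electronic energy at B3LYP-D3(BJ)/def2-SVP in the gas phase stands at 0.4 kcal/mol above the minimum at the reactant end of the path; C2-N10 is 1.77 Å long (bond order 0.58), N11-C8 is 1.76 Å long (0.60).

Next, watch N10 and N11. How much still ties them to C2 and C8 at the outer edge of the stretch? 96% into that stretch the energy stands at -43.3 kcal/mol; C2-N10 is 2.41 Å long (bond order 0.05), N11-C8 is 2.44 Å long (0.05).

The path goes on beyond the point at 96% of that stretch: the energy there is still 18.8 kcal/mol above the minimum at the product end of the path. The step carries a -62.1 kcal/mol reaction energy at B3LYP-D3(BJ)/def2-SVP in the gas phase, in electronic energy, between the minima at the two ends of the path.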